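The forecaster thought of charge separation on seeing these structures: `N1([C@H](CCC1)COc1c2ccccc2ccc1)c1cc[n:1]c2nccn12.[CH3:8][Cl:5]>>c12c(c(OC[C@@H]3N(CCC3)c3n4ccnc4[n+:1]([CH3:8])cc3)ccc2)cccc1.[Cl-:5]`. The step is a substitution of halide by a pyridine-type nitrogen. Two bonds change: N1-C8 forms and C8-Cl5 breaks. In the product N1 bears a formal positive charge, and Cl5 stands apart as chloride.

The forecaster pictured the lone pair of N1 attacking C8 from the back, with chloride displaced in a single inversion at carbon. It reasoned that two neutral molecules becoming a charge-separated pair should pay a real cost in energy. The forecaster expected only the mutual attraction of the incipient ions to offset this cost. N1 was thought to be an unusually good nucleophile for a ring nitrogen. The forecaster argued that the amino donor para to N1 should push electron density directly onto it. It reasoned that the bridgehead nitrogen of the fused imidazole ring should add further donation. The forecaster inferred that the resulting cation should be highly delocalised and that the large framework should help to stabilise its charge. The forecaster concluded that these effects should bring the barrier below that of a simple pyridine. Weak attraction between the reactants was thought to lower the energy further. At the transition state the forecaster expected C8-Cl5 to be stretched clearly beyond its normal length. It expected N1-C8 to be clearly longer than its final length. The forecaster reasoned that the strong nucleophile should shift the transition state slightly toward the reactants, and that the cost of separating charge should keep it on the product-like side.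

Behind coordinates and energies stands OrbMol v2 (a neural network potential). For the height of the step, numbers mean gas-phase electronic energy, measured from the separate molecules, except where stated. The calculated step has a barrier of 26.4 kcal/mol. The blind forecast of 20.0 kcal/mol for the barrier ended up 6.4 kcal/mol too low. One starting conformer stands behind the barrier.

For what follows, GFN2-xTB supplied both the charges and the Wiberg bond orders. Looking at the two reactants, the substrate has given up charge at the transition state, and the chloromethane has taken up charge at the transition state. The two changing bonds carry an N1-C8 bond order of 0.46 in the transition state and a C8-Cl5 bond order of 0.45.

As for the carbon-chlorine bond, the optimised structures have C8-Cl5 at 1.79 Å at the reactant end and C8-Cl5 measuring 2.40 Å at the transition state. The guess of 2.30 Å for C8-Cl5 came out 0.10 Å too short. The carbon-nitrogen bond appears in the calculation with N1-C8 measuring 1.47 Å at the end of the path and N1-C8 measuring 1.88 Å at the saddle point. The forecast of 2.00 Å for N1-C8 came out 0.12 Å too long. The potential imitates ωB97M-V in def2-TZVPD.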